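How high is the barrier of the step `CO[CH2:9][C:8]1([Se@:1](C)=[O:5])CCCC1>>CO[CH:9]=[C:8]1CCCC1.C[Se:1][OH:5]`, and how does the quoted number depend on its starting point, level and medium?

C8 carries Se1, C9 and two ring carbons, and it bears no hydrogen. Se1 carries a methyl group and O5. C9 carries a methoxy group, H9 and one further hydrogen. The carbocycle in the reactant has five ring atoms. In the drawing H9-O5 forms, H9-C9 breaks and C8-Se1 breaks, while C9-C8 rises to a double bond and Se1-O5 drops to a single bond. The products are `COC=C1CCCC1` and `C[Se]O`.

The step drawn here, read from left to right, is a selenoxide syn elimination.

The forecaster judged the C8-Se1 bond to be weak at this fully substituted centre. It reasoned that a hydrogen on C9 could always reach O5. The forecaster thought that the strongly basic oxygen on selenium would make the proton transfer easy. The oxygen lone pair of the methoxy group should also lower the transition state through conjugation with the new double bond. The forecaster reasoned that these features would keep the barrier down. The forecaster argued that the new H9-O5 bond and the methoxy-stabilised pi bond would outweigh the loss of C8-Se1 and H9-C9. The step should then lie downhill in electronic energy.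

For the numbers that follow, unless something else is named, an energy here is an electronic energy at ωB97M-V/def2-TZVP on geometries from B3LYP-D3(BJ)/def2-SVP in the gas phase and a barrier is counted from the reactant at its lowest located minimum. The calculation gives a 30.1 kcal/mol barrier above the reactant at its lowest located minimum, in electronic energy at ωB97M-V/def2-TZVP//B3LYP-D3(BJ)/def2-SVP in the gas phase. The blind forecast of 19.0 kcal/mol for the barrier in electronic energy above the reactant at its lowest located minimum at ωB97M-V/def2-TZVP//B3LYP-D3(BJ)/def2-SVP in the gas phase turned out 11.1 kcal/mol too low.

The reactant end of the path holds a minimum that serves as a second starting point. Counted from there, the saddle point stands at a 27.4 kcal/mol barrier above the minimum at the reactant end of the path, in electronic energy at ωB97M-V/def2-TZVP//B3LYP-D3(BJ)/def2-SVP in the gas phase.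

The level of theory is the next variable, and on the geometries optimised at B3LYP-D3(BJ)/def2-SVP, the saddle point's and those of the minima on both sides, the barrier in electronic energy above the reactant at its lowest located minimum in the gas phase comes to 20.1 kcal/mol at B3LYP-D3(BJ)/def2-SVP, 28.8 kcal/mol at M06-2X/6-31G(d), 29.8 kcal/mol at ωB97X-D/def2-TZVP and 30.1 kcal/mol at ωB97M-V/def2-TZVP. Turning to the shifts, set against B3LYP-D3(BJ)/def2-SVP, M06-2X/6-31G(d)//B3LYP-D3(BJ)/def2-SVP raises the barrier, counted from the reactant at its lowest located minimum, by 8.7 kcal/mol; both barriers are in electronic energy in the gas phase. In the same way, set against B3LYP-D3(BJ)/def2-SVP, ωB97X-D/def2-TZVP//B3LYP-D3(BJ)/def2-SVP raises the barrier, counted from the reactant at its lowest located minimum, by 9.7 kcal/mol; both barriers are in electronic energy in the gas phase.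

Continuum media come last: the barrier, counted from the reactant at its lowest located minimum, rises by 2.3 kcal/mol on the way from the gas phase into a conductor-like polarizable continuum model of acetonitrile, at B3LYP-D3(BJ)/def2-SVP, in electronic energy, and the barrier, counted from the reactant at its lowest located minimum, rises by 1.8 kcal/mol on the way from the gas phase into the SMD (solvation model based on density) continuum model of acetonitrile, at B3LYP-D3(BJ)/def2-SVP, in electronic energy. For the other solvent, the barrier, counted from the reactant at its lowest located minimum, rises by 1.2 kcal/mol on the way from the gas phase into a conductor-like polarizable continuum model of toluene, at B3LYP-D3(BJ)/def2-SVP, in electronic energy, and the barrier, counted from the reactant at its lowest located minimum, moves by 0.9 kcal/mol on the way from the gas phase into the SMD (solvation model based on density) continuum model of toluene, at B3LYP-D3(BJ)/def2-SVP, in electronic energy: the two values count as about the same.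

The path ends at a -8.2 kcal/mol reaction energy between the minima at the two ends of the path, in electronic energy at ωB97M-V/def2-TZVP//B3LYP-D3(BJ)/def2-SVP in the gas phase. A second figure for the same two ends is a -12.0 kcal/mol reaction energy between the minima at the two ends of the path, in electronic energy at B3LYP-D3(BJ)/def2-SVP in the gas phase. Full separation of the products brings a 2.1 kcal/mol reaction energy between the separate, relaxed molecules of the two sides, in electronic energy at ωB97M-V/def2-TZVP//B3LYP-D3(BJ)/def2-SVP in the gas phase. The blind forecast of -9.0 kcal/mol for the reaction energy in electronic energy between the separate, relaxed molecules of the two sides at ωB97M-V/def2-TZVP//B3LYP-D3(BJ)/def2-SVP in the gas phase turned out 11.1 kcal/mol too low.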